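One group is changed and nothing else. In `[H]/N=C\[C:2](O)([C:9]#C)[C-:5]=[NH2+:6]` the carbon C2 carries an iminomethyl group in its cis form; in `C#[C:9][C:2](O)([C-:5]=[NH2+:6])C=C` the same carbon carries a vinyl group. The hydroxyl group, the ethynyl group and the carbon C5 with its nitrogen N6 stay as they are.

Where does the changed group sit relative to the reacting atoms? It stands directly on C2. In both members the ethynyl carbon C9 leaves C2 and moves to the neighbouring C5, as written for the iminomethyl (cis) member in `[H]/N=C\[C:2](O)([C:9]#C)[C-:5]=[NH2+:6]>>[H]/N=C\[C:2](O)=[C:5](\[C:9]#C)[NH2:6]`. The C2-C9 bond breaks and the C5-C9 bond forms, and the reacting atoms C2, C5 and C9 form a ring of three atoms at the transition state. The changed group is on an atom that gives up a bond.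

What stays open? How high is each barrier? How far has each of the two bonds come at the saddle point? What charge sits on C2 there? Where does the step end?

The barriers come before anything else, and for them a convention is needed: the level is ωB97M-V/def2-TZVP//B3LYP-D3(BJ)/def2-SVP in the gas phase and the energies are given in electronic energy, unless something else is named; a barrier is counted from the minimum at the reactant end of the path. According to the calculation, from the vinyl member to the iminomethyl (cis) member the barrier in electronic energy above the minimum at the reactant end of the path at ωB97M-V/def2-TZVP//B3LYP-D3(BJ)/def2-SVP in the gas phase goes up by 2.2 kcal/mol, from 31.9 kcal/mol to 34.1 kcal/mol.

The next matter is the bonds, and here by bond order is meant the Wiberg bond order in the IAO basis, by charge the IAO charge, at B3LYP-D3(BJ)/def2-SVP. The varied group stands on C2. The bond to ask about is C2-C9. For one member the computed bond orders say that at the transition state of the iminomethyl (cis) member, C2-C9 is less advanced than C5-C9. For the other, at the transition state of the vinyl member, C2-C9 is less advanced than C5-C9.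

How far along are the two bonds as a pair? In the optimised saddle point, on average the two forming and breaking bonds stand at 50% of their change in bond order at the transition state of the iminomethyl (cis) member. For the other structure, on average the two forming and breaking bonds stand at 45% of their change in bond order at the transition state of the vinyl member. As to the place on the path, the transition state is central in both members.

What charge does the substituted carbon carry? Here the charge on C2 at the transition state of the iminomethyl (cis) member, 0.23 e, is more negative than that at the transition state of the vinyl member, 0.26 e. For the remaining reacting atoms, the two members are about the same in the charge on C5, the charge on C9 and the synchronicity, all at the transition state.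

Where does the step end? In both products C2 and C5 are joined by a double bond, and N6 is a plain amino group on C5. Between the end points, the reaction energy in electronic energy between the minima at the two ends of the path at ωB97M-V/def2-TZVP//B3LYP-D3(BJ)/def2-SVP in the gas phase for the vinyl member, -37.4 kcal/mol, is lower than that for the iminomethyl (cis) member, -33.4 kcal/mol.

One check remains, the climb at the level of the geometries themselves. There the iminomethyl (cis) structure shows a barrier for the iminomethyl (cis) member of 27.6 kcal/mol in electronic energy above the minimum at the reactant end of the path at B3LYP-D3(BJ)/def2-SVP in the gas phase. Its partner shows a barrier for the vinyl member of 26.1 kcal/mol in electronic energy above the minimum at the reactant end of the path at B3LYP-D3(BJ)/def2-SVP in the gas phase.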